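`c1[nH][n:4][n:5][c:8]1[C:2]#[N:6]`

Two bonds carry this step. N6-N5 forms and C2-C8 breaks. I start from `N#Cc1c[nH]nn1`, with labels `c1[nH][n:4][n:5][c:8]1[C:2]#[N:6]`. A five-membered ring holds three nitrogens and two carbons. C8 is a ring carbon. It bears the cyano group through C2, and C2 is triply bonded to N6. The neighbour of C8 in the ring is N5, and behind N5 comes N4.

I trace the change. The cyano group leaves C8 at its carbon end. It arrives at N5 with its nitrogen end. That gives `[C-]#[N+][N+]1=C=CN[N-]1`, with labels `C1=[C:8]=[N+:5]([N+:6]#[C-:2])[N-:4]N1`. Now N6 is the atom attached to the ring, and C2 is the terminal atom with a formal negative charge. N5 and N6 are both drawn with a positive charge, N4 with a negative one. C8 is drawn with two double bonds, one to N5 and one to the other ring carbon.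

Which atoms take part at the saddle point? C8, C2, N6 and N5. At the saddle point the reacting atoms form a ring of four atoms.

Now I need energies, and a convention for them. Here the level is B3LYP-D3(BJ)/def2-SVP in the gas phase and the energies are given in electronic energy, unless something else is named; a barrier is counted from the minimum at the reactant end of the path. The saddle point and the minima on both sides were optimised there, and every other level is a single point on those geometries.

How high is the barrier? How much does the number move from one level to another?

I take the barriers together: on the geometries optimised at B3LYP-D3(BJ)/def2-SVP, the saddle point's and those of the minima on both sides, the barrier in electronic energy above the minimum at the reactant end of the path in the gas phase comes to 127.4 kcal/mol at B3LYP/def2-SVP, 127.6 kcal/mol at M06-2X/def2-TZVP, 125.2 kcal/mol at ωB97M-V/def2-TZVP and 127.1 kcal/mol at B3LYP-D3(BJ)/def2-SVP.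

Next, the reaction energies. At the geometry's own level the calculation gives a reaction energy of 95.0 kcal/mol in electronic energy between the minima at the two ends of the path at B3LYP-D3(BJ)/def2-SVP in the gas phase. Then comes a reaction energy of 95.2 kcal/mol in electronic energy between the minima at the two ends of the path at B3LYP/def2-SVP//B3LYP-D3(BJ)/def2-SVP in the gas phase. The next functional gives a reaction energy of 96.5 kcal/mol in electronic energy between the minima at the two ends of the path at M06-2X/def2-TZVP//B3LYP-D3(BJ)/def2-SVP in the gas phase. The remaining one gives a reaction energy of 96.8 kcal/mol in electronic energy between the minima at the two ends of the path at ωB97M-V/def2-TZVP//B3LYP-D3(BJ)/def2-SVP in the gas phase.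

Now the shifts of the barrier against the geometry's own level, in the same order of levels. Going from B3LYP-D3(BJ)/def2-SVP to B3LYP/def2-SVP//B3LYP-D3(BJ)/def2-SVP, in electronic energy in the gas phase, moves the barrier, counted from the minimum at the reactant end of the path, by 0.3 kcal/mol, which counts as about the same. Going from B3LYP-D3(BJ)/def2-SVP to M06-2X/def2-TZVP//B3LYP-D3(BJ)/def2-SVP, in electronic energy in the gas phase, moves the barrier, counted from the minimum at the reactant end of the path, by 0.5 kcal/mol, which counts as about the same. Going from B3LYP-D3(BJ)/def2-SVP to ωB97M-V/def2-TZVP//B3LYP-D3(BJ)/def2-SVP, in electronic energy in the gas phase, lowers the barrier, counted from the minimum at the reactant end of the path, by 1.9 kcal/mol.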